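`C[C@H:6]1[CH:8]=[C:3](C2CCCC2)[CH2:2][S:4]1(=O)=O>>C/[CH:6]=[CH:8]/[C:3](C1CCCC1)=[CH2:2].O=[S:4]=O`

`C[Si](C)(C)O[C:3]1=[CH:8][C@@H:6](C)[S:4](=O)(=O)[CH2:2]1>>C[Si](C)(C)O[C:3](/[CH:8]=[CH:6]/C)=[CH2:2].O=[S:4]=O`

The two reactions shown share their class: either one, taken from left to right as drawn, is a cheletropic loss of sulfur dioxide from a 3-sulfolene to a diene.

The cyclopentyl member and the trimethylsiloxy member have the same reacting core. On the left-hand side of each stands one five-membered ring of S4, C2, C3, C8 and C6, with two oxygens on the sulfur S4, a double bond between C8 and C3, and a methyl group on C6. On the right-hand side of each stand two molecules: an open-chain diene and sulfur dioxide. Two bonds break, C6-S4 and C2-S4, and S4 ends up bonded to its two oxygens alone. C6-C8 rises to a double bond, drawn trans, and C3-C2 rises to a double bond. C8-C3 drops to a single bond. The diene's carbon chain runs C2, C3, C8, C6, with a methylene end at C2. The one group that is changed is the substituent on C3: a cyclopentyl group, attached through a ring carbon, in the cyclopentyl member, and a trimethylsiloxy group, attached through its oxygen, in the trimethylsiloxy member. On both sides of both reactions the group sits directly on C3, an atom whose bonds to C2 and C8 change. On the left-hand side, C2 stands between C3 and S4.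

Both reaction energies are defined alike: the difference between the separate, relaxed molecules of the two sides, with the left-hand side subtracted; reactants and products keep the structures optimised at B3LYP-D3(BJ)/def2-SVP, at whichever level their energy is computed; the four reaction energies are electronic energies, computed for the gas phase; two reaction energies within 1.0 kcal/mol of each other are too close to call; otherwise the more negative one is named as the lower.

The cyclopentyl member has a reaction energy of 2.8 kcal/mol at B3LYP/def2-SVP, the trimethylsiloxy member one of 0.1 kcal/mol; the difference comes to 2.7 kcal/mol, and the lower value belongs to the trimethylsiloxy member.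

At B3LYP-D3(BJ)/def2-SVP the cyclopentyl member shows a reaction energy of 10.8 kcal/mol, the trimethylsiloxy member one of 8.6 kcal/mol, so that the trimethylsiloxy member lies 2.2 kcal/mol lower.

Subtracting the cyclopentyl member's reaction energy from the trimethylsiloxy member's gives the energy of a formal exchange: the trimethylsiloxy member's reaction forwards, the cyclopentyl member's backwards.

Putting B3LYP-D3(BJ)/def2-SVP in place of B3LYP/def2-SVP shifts the cyclopentyl member's reaction energy by +8.0 kcal/mol and the trimethylsiloxy member's by +8.5 kcal/mol; the difference between the two changes by 0.5 kcal/mol, from -2.7 kcal/mol to -2.2 kcal/mol.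

In this class, where 438 pairs of 294 reactions are counted, one reaction energy shifts by 7.8 kcal/mol and a pair's difference by 0.4 kcal/mol (median sizes); in eight pairs out of ten the difference changes by 1.1 kcal/mol at most; ranking is possible at B3LYP/def2-SVP for 334 pairs: at B3LYP-D3(BJ)/def2-SVP the ranking comes out the same in 312, opposite in none, too close to call in 22; this pair was itself counted for the class.

If a pair is a new one of this class, the difference at B3LYP/def2-SVP serves as the estimate at B3LYP-D3(BJ)/def2-SVP, to within 1.1 kcal/mol eight times out of ten; the ranking is kept in 312 of 334 ranked pairs; for a single reaction energy the median shift is 7.8 kcal/mol: at least twice a difference's 0.4 kcal/mol; whether either level is right in itself, these counts do not say.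

In this pair the difference changes by 0.5 kcal/mol, within the rule's 1.1 kcal/mol; at B3LYP/def2-SVP as at B3LYP-D3(BJ)/def2-SVP, the lower reaction energy belongs to the trimethylsiloxy member.

How often such an estimate holds was counted on some computed cases of the class; for further cases it may hold less often.

With the geometries unchanged, a better level, ωB97M-V/def2-TZVP, gives reaction energies of +19.6 kcal/mol for the cyclopentyl member and +16.6 kcal/mol for the trimethylsiloxy member.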